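Which groups sit on or next to the reacting atoms? The reaction as drawn is `O=[N+]([O-])c1cccc([N:3]=[N+:2]=[N-:7])c1.NC(=O)[CH:5]=[CH2:9]>>NC(=O)[C@@H:5]1[N:7]=[N:2][N:3](c2cccc([N+](=O)[O-])c2)[CH2:9]1`.

As drawn, from left to right, this step is a 1,3-dipolar cycloaddition of an azide to an alkene.

What stands at the azide end? The azide is a chain of three nitrogens, N3, N2 and N7. N3, the inner end, carries a benzene ring, and a nitro group stands on that ring meta to N3. N2, in the middle, bears a formal positive charge. N7, the outer end, bears a formal negative charge and has no other substituent.

What stands at the alkene? C9 is a methylene end with two hydrogens. C5 has one hydrogen and carries an amide group, attached through its carbonyl carbon, with an unsubstituted amino group on that carbon.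

What is the product? It is a single molecule with a five-membered ring of three nitrogens and two carbons, in the sequence N3, N2, N7, C5, C9. N7 and N2 are joined by a double bond, and the ring atoms bear no formal charge. C5 is a stereocentre, drawn with one defined configuration.

Which bonds are new? Two bonds form: N3-C9 joins the nitrogen bearing the aromatic ring to the methylene end, and N7-C5 joins the outer nitrogen to the carbon bearing the amide group.

Which bonds are gone? No link between labelled atoms is lost outright. C9-C5, double in the alkene, drops to a single bond. N3-N2, double in the azide, drops to a single bond.

Each reaction energy is taken between the separate, relaxed molecules of the two sides; electronic energies in the gas phase are used throughout; only the level of the energy changes: the geometries are those of B3LYP-D3(BJ)/def2-SVP. This step's reaction energy reads -30.7 kcal/mol at M06-2X/def2-TZVP and -33.5 kcal/mol at ωB97M-V/def2-TZVP: the reaction energy shifts by -2.8 kcal/mol. Within the class, over 636 counted steps, shifts run from -4.0 kcal/mol to -2.8 kcal/mol in eight cases of ten, with a median of -3.4 kcal/mol; this step, one of those counted, lies at the upper end of that span. For a further step in this class, take 3.4 kcal/mol off its reaction energy at M06-2X/def2-TZVP to estimate the one at ωB97M-V/def2-TZVP, with a margin of 0.6 kcal/mol, as far as that span reaches from the median; the margin tells how well the one level can stand in for the other in this class, not how accurate either is. For this step the rule yields -30.7 kcal/mol less 3.4 kcal/mol, that is -34.1 kcal/mol, where ωB97M-V/def2-TZVP gives -33.5 kcal/mol, 0.6 kcal/mol away, inside the margin.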